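Start with what the drawing shows. In `N#C[C:1]([CH:5]=[CH2:4])=[CH2:8]` a cyano group sits on C1, an inner carbon of the four-carbon chain C4, C5, C1, C8; both ends, C4 and C8, are plain methylene carbons. In `C/[CH:9]=[CH:2]/C#N` the double bond C9-C2 carries a methyl group on C9 and a cyano group on C2, on opposite sides of that bond. The product `C[C@H:9]1[CH2:4][CH:5]=[C:1](C#N)[CH2:8][C@@H:2]1C#N` is a six-membered carbocycle. To get there, C4-C9 forms and C8-C2 forms. C4-C5 drops to a single bond, C1-C8 drops to a single bond, C9-C2 drops to a single bond, and C5-C1 rises to a double bond. The methyl-bearing carbon joins the chain end remote from the cyano group on C1, and the cyano-bearing C2 joins C8, next to C1. At the saddle point the reacting atoms close a ring of six, in the endo arrangement.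

So much for the drawing. How high is the barrier? Before any figure is quoted, a sceptic has to ask what kind of figure it is, and the convention has to be fixed: unless something else is named, an energy here is an electronic energy at ωB97M-V/def2-TZVP on geometries from B3LYP-D3(BJ)/def2-SVP in the gas phase, and a barrier is counted from the separated molecules.

Under that convention the calculation gives a barrier of 22.8 kcal/mol in electronic energy above the separated molecules at ωB97M-V/def2-TZVP//B3LYP-D3(BJ)/def2-SVP in the gas phase.

Is that the only honest way to count? From which other starting point can the climb be reckoned when two molecules meet? For the same saddle point there is also a barrier of 22.8 kcal/mol in electronic energy above the complex of the two partners at ωB97M-V/def2-TZVP//B3LYP-D3(BJ)/def2-SVP in the gas phase. What separates the two zeros at the level of the geometries themselves? There, the barrier in electronic energy at B3LYP-D3(BJ)/def2-SVP in the gas phase counted from the complex of the two partners and that counted from the separated molecules lie 1.0 kcal/mol apart, which counts as about the same. One caution: in a basis of this size each partner borrows the other's basis functions once the two are close, which lowers the complex and the transition state by a few kcal/mol against the separated molecules (basis-set superposition).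

Next question: what does the figure owe to the method, with the geometries left untouched? Set side by side, on the geometries optimised at B3LYP-D3(BJ)/def2-SVP, the saddle point's and those of the minima on both sides, the barrier in electronic energy above the separated molecules in the gas phase comes to 16.4 kcal/mol at B3LYP-D3(BJ)/def2-SVP, 21.9 kcal/mol at M06-2X/def2-TZVP, 20.6 kcal/mol at ωB97X-D/def2-SVP, 23.7 kcal/mol at ωB97X-D/def2-TZVP and 22.8 kcal/mol at ωB97M-V/def2-TZVP. Measured against the geometry's own level, each step can be stated singly. To begin, in electronic energy in the gas phase, the change from B3LYP-D3(BJ)/def2-SVP to ωB97X-D/def2-SVP//B3LYP-D3(BJ)/def2-SVP raises the barrier, counted from the separated molecules, by 4.2 kcal/mol. Likewise, in electronic energy in the gas phase, the change from B3LYP-D3(BJ)/def2-SVP to M06-2X/def2-TZVP//B3LYP-D3(BJ)/def2-SVP raises the barrier, counted from the separated molecules, by 5.5 kcal/mol. And in electronic energy in the gas phase, the change from B3LYP-D3(BJ)/def2-SVP to ωB97X-D/def2-TZVP//B3LYP-D3(BJ)/def2-SVP raises the barrier, counted from the separated molecules, by 7.3 kcal/mol.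

What remains to be asked is the medium. What does a continuum around the molecules do to the count? For one medium, going from the gas phase to a conductor-like polarizable continuum model of toluene at B3LYP-D3(BJ)/def2-SVP, in electronic energy, lowers the barrier, counted from the separated molecules, by 1.1 kcal/mol. For the other, going from the gas phase to a conductor-like polarizable continuum model of acetonitrile at B3LYP-D3(BJ)/def2-SVP, in electronic energy, lowers the barrier, counted from the separated molecules, by 2.4 kcal/mol.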